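`CC(=O)Oc1ccc[n:9][c:2]1[N:6]=[N+:4]=[N-:5]>>CC(=O)Oc1ccc[n:9]2[c:2]1[n:6][n:4][n:5]2`

`C[Si](C)(C)Cc1ccc[n:9][c:2]1[N:6]=[N+:4]=[N-:5]>>C[Si](C)(C)Cc1ccc[n:9]2[c:2]1[n:6][n:4][n:5]2`

One class holds both reactions shown: taken from left to right as drawn, either one is an azide-tetrazole ring closure.

The single change between the two structures is the group on one unlabelled ring carbon: the acetoxy member carries an acetoxy group there, bound through its ester oxygen, and the (trimethylsilyl)methyl member carries a (trimethylsilyl)methyl group, bound through its methylene carbon. On the left-hand side of each reaction stands a six-membered ring with the ring nitrogen N9 beside the ring carbon C2, and C2 bears an open azide chain of three nitrogens, running N6, N4, N5, with N6 on C2 and N5 at the free end. On the right-hand side stands the same six-membered ring fused to a new five-membered ring of C2, N6, N4, N5 and N9, which is a tetrazole ring sharing the C2-N9 bond. The new bond is N9-N5, and it closes that ring. No bond between labelled atoms is gone. C2-N6, single on the left, gains double-bond character, and the formal charges of the azide chain are absent on the right. The changed group sits next to C2, on the neighbouring ring carbon, on both sides of both reactions.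

Lower means further towards the negative; at 1.0 kcal/mol or less apart, two reaction energies are too close to call; gas phase and electronic energy are common to the four reaction energies; the structures of reactants and products were optimised once, at B3LYP-D3(BJ)/def2-SVP, and both levels use them; either member's reaction energy is a difference between the reactant and the product, each at its lowest located minimum: right-hand side less left-hand side.

For the reaction energy at B3LYP-D3(BJ)/def2-SVP the calculation returns 2.0 kcal/mol for the acetoxy member and -0.9 kcal/mol for the (trimethylsilyl)methyl member, so that the (trimethylsilyl)methyl member lies 2.9 kcal/mol lower.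

At B3LYP-D3(BJ)/def2-TZVP, 1.9 kcal/mol is computed as the reaction energy of the acetoxy member, -0.8 kcal/mol as that of the (trimethylsilyl)methyl member: a difference of 2.7 kcal/mol, and the (trimethylsilyl)methyl member lies lower.

The difference, the (trimethylsilyl)methyl member's reaction energy less the acetoxy member's, is what a formal exchange would cost or give: the (trimethylsilyl)methyl member's reaction forwards together with the acetoxy member's backwards.

The step from B3LYP-D3(BJ)/def2-SVP to B3LYP-D3(BJ)/def2-TZVP changes the reaction energy of the acetoxy member by -0.1 kcal/mol and that of the (trimethylsilyl)methyl member by +0.1 kcal/mol: the difference goes from -2.9 kcal/mol to -2.7 kcal/mol, a change of 0.2 kcal/mol.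

In this class, where 447 pairs of 391 reactions are counted, one reaction energy shifts by 0.1 kcal/mol and a pair's difference by 0.1 kcal/mol (median sizes); in eight pairs out of ten the difference changes by 0.3 kcal/mol at most; a lower member is named at B3LYP-D3(BJ)/def2-SVP in 162 pairs; at B3LYP-D3(BJ)/def2-TZVP that member stays lower in 153, gives way in none, and the call is too close in 9; this pair is one of the pairs counted for the class.

If a further pair from the class is to be judged, the difference at B3LYP-D3(BJ)/def2-TZVP can be put equal to the one at B3LYP-D3(BJ)/def2-SVP, a rule that is off by 0.3 kcal/mol or less eight times out of ten; of the 162 ranked pairs the ranking survives in 153; here the difference is no steadier than a single reaction energy, whose median shift is 0.1 kcal/mol against 0.1 kcal/mol; the accuracy of either level is not what these counts test.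

This pair: a change of 0.2 kcal/mol in the difference, within the 0.3 kcal/mol that covers eight pairs in ten; at B3LYP-D3(BJ)/def2-SVP as at B3LYP-D3(BJ)/def2-TZVP, the lower reaction energy belongs to the (trimethylsilyl)methyl member.

How often such an estimate holds was counted on some computed cases of the class; for further cases it may hold less often.

With the geometries unchanged, a better level, ωB97M-V/def2-TZVP, gives reaction energies of -3.8 kcal/mol for the acetoxy member and -6.6 kcal/mol for the (trimethylsilyl)methyl member. In electronic energy the step for the acetoxy member is therefore downhill, not uphill.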